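Question: in the step `CCO[C@@H:9]1[CH:5]=[C:2](OC)[C:3]1=O>>CCO/[CH:9]=[CH:5]/[C:2](OC)=[C:3]=O`, which bonds change at the ring carbons, and how high is the barrier?

The answer begins with the groups on the ring. C9 is the one saturated ring carbon: it carries an ethoxy group and a hydrogen, and it is a stereocentre. Next to it stands C5, which bears a hydrogen and nothing else outside the ring. C5 is joined by the drawn double bond to C2, and C2 carries a methoxy group. C3 is the carbonyl carbon; its oxygen is its one substituent outside the ring, and its two ring bonds go to C2 and to C9. The ring is four-membered and holds only carbon, so this is a cyclobutenone with two alkoxy groups. C9 and C2 share no bond, so these groups stand on ring atoms that are both neighbours of C5 and of C3.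

The right-hand side of the arrow shows no ring. Read from the ethoxy oxygen, the chain runs through C9 and C5 to C2 and ends at C3, which now holds its oxygen in a ketene unit. C9 and C3 are the two ends of that chain, so the link between them is the ring bond that has gone: C3-C9 breaks, and nothing new forms between any two atoms. Every substituent stays on its carbon: the ethoxy group on C9, the methoxy group on C2, the hydrogens on C9 and C5. The remaining changes are shifts of double bonds along the chain. The double bond of the ring, between C2 and C5, gives way to one between C5 and C9, drawn trans, and a second appears between C2 and C3. C9 in the product has three neighbours and is a stereocentre no longer. The step is therefore the opening of a four-membered ketone to an open-chain ketene. The next question is the height of its barrier.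

Energies are electronic, at B3LYP-D3(BJ)/def2-SVP; the barrier is counted from the minimum at the reactant end of the path; each number in a solvent rests on single points at the gas-phase geometries and is set against the gas phase; 0.5 kcal/mol or less counts as about the same. The calculation finds a barrier of 24.5 kcal/mol in the gas phase for this ring opening. For acetonitrile, the conductor-like model raises the barrier by 1.6 kcal/mol; SMD raises it by 2.0 kcal/mol. For toluene, the conductor-like model raises the barrier by 0.8 kcal/mol; SMD raises it by 1.2 kcal/mol. Of the two solvents in the conductor-like model, acetonitrile gives the higher barrier, by 0.8 kcal/mol. The charges are IAO charges. The labelled atoms are the ring carbons C9, C5, C2 and C3 as drawn, and at them C3-C9 breaks, C3-C2 rises to a double bond, C5-C9 rises to a double bond and C2-C5 drops to a single bond. Signs aside, the labelled atoms bear 0.16 e less charge at the transition state than at the reactant end of the path. Take 100 steps computed alike whose labelled atoms bear over 0.10 e less charge, signs aside, at the transition state: acetonitrile in the conductor-like model lowers the barrier in 31 of them, leaves it about the same in 36 and raises it in 33; this step is among the 33 with the higher barrier; in SMD acetonitrile raises this step's barrier.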